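`O=C(c1cc[c:8]([N:7]=[N+:2]=[N-:6])[n:9]c1)C(F)(F)F`

N9-N6 is the bond to make: the pyridine nitrogen N9 closes onto the terminal azide nitrogen N6, and this is the one new bond in the step. Nothing breaks as drawn. With localised bonds written into the product, C8-N7 rises to a double bond and N7-N2 drops to a single bond; in the reactant they are drawn single and double, respectively.

Reactant: `[N-]=[N+]=Nc1ccc(C(=O)C(F)(F)F)cn1`, with labels `O=C(c1cc[c:8]([N:7]=[N+:2]=[N-:6])[n:9]c1)C(F)(F)F`. It is a pyridine with two substituents. The azido group sits on C8, the ring carbon bonded directly to N9. Its chain runs N7, N2, N6, with N7 attached to the ring, a formal plus charge on N2 and a formal minus charge on N6. N6 and N9 are therefore linked through N2, N7 and C8. The second substituent is a trifluoroacetyl group, whose carbonyl carbon is attached to the ring carbon opposite C8. Counting from N9 the other way round the ring, one ring carbon bearing hydrogen comes next, and then the ring carbon with the trifluoroacetyl group. That group is attached to neither N9 nor C8.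

Product: `O=C(c1ccc2nnnn2c1)C(F)(F)F`, with labels `O=C(c1cc[c:8]2[n:7][n:2][n:6][n:9]2c1)C(F)(F)F`. It has two fused rings, a six-membered one and a five-membered one, and no formal charges are drawn. The new ring runs C8, N7, N2, N6, N9 and back to C8; it holds four nitrogens and one carbon, so it is a tetrazole ring. The two rings share the edge between C8 and N9, which makes N9 a ring-fusion nitrogen bonded to C8, N6 and the ring carbon on its other side. The trifluoroacetyl group stays on the same ring carbon of the six-membered ring, unchanged as drawn. No atom enters or leaves, and no hydrogen moves: reactant and product are isomers.

53 reactions that we have computed ourselves make up a card of this reaction's class: each, as drawn, an azide-tetrazole ring closure, each with a path that joins its two ends; all of them start from a 2-azidopyridine with a group at position 5. The level is ωB97M-V/def2-TZVP//B3LYP-D3(BJ)/def2-SVP in the gas phase, the energies are electronic, and a barrier counts from the minimum at the reactant end of the path. The card's median barrier is 20.2 kcal/mol, and eight of ten of its barriers lie between 19.9 kcal/mol and 20.5 kcal/mol. The card's test on itself: each member is left out in turn and given the median of the others; the mean absolute error is 0.2 kcal/mol, and 100% of the estimates lie within two kcal/mol. The card's estimate for this reaction, made without it, comes to 20.2 kcal/mol. The calculation gives a barrier of 20.6 kcal/mol. That lies at the upper edge of the span of the card's middle eight tenths. The estimate came out 0.4 kcal/mol too low, a miss about as large as the card's mean error of 0.2 kcal/mol. At the saddle point, for N9-N6 eight of ten of the card's reactions have 1.97 Å to 1.98 Å, the card estimates 1.98 Å, and the calculation gives 1.96 Å. As judged by how far its bonds have changed, the saddle point is early.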